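The bonds that have to be made and broken in this step can be read from the labelled reaction `C[N:8]=[N+:3]=[N-:6].CC[C:4]#[C:9]C(=O)OC>>CC[c:4]1[n:8](C)[n:3][n:6][c:9]1C(=O)OC`. Two bonds form, N8-C4 and N6-C9, and each of them joins one reactant to the other. Three further bonds drop in order, N8-N3, N3-N6 and C4-C9, and all three remain as links of the product ring.

The azide `C[N:8]=[N+:3]=[N-:6]` supplies a chain of three nitrogen atoms. N8 stands at one end of the chain and bears the methyl group; N3 is the central atom, with a formal positive charge; N6 is the terminal atom, with a formal negative charge and no substituent. As drawn, N8-N3 and N3-N6 are both double bonds. The alkyne `CC[C:4]#[C:9]C(=O)OC` supplies two carbon atoms joined by the triple bond C4-C9. C4 bears the ethyl group and C9 bears the methyl ester group, so the two ends of the triple bond carry different substituents.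

The azide meets the alkyne with both ends of its nitrogen chain: N8, the nitrogen with the methyl group, bonds to C4, the carbon with the ethyl group, and N6 bonds to C9, the carbon with the ester group. Both new bonds form in the same step. At the transition state the reacting atoms form a ring of five atoms, three nitrogens from the azide and two carbons from the alkyne.

In the product `CC[c:4]1[c:9](C(=O)OC)[n:6][n:3][n:8]1C`, a triazole, the ring runs C4, N8, N3, N6, C9 and back to C4. The formal charges of the azide are absent from the drawn product. The methyl group on N8 stands next to the ethyl group on C4, and the ester group on C9 stands next to N6.

No structure was relaxed in a solvent: each number there rests on single points at the gas-phase geometries and is set against the gas phase; energies are electronic, at B3LYP-D3(BJ)/def2-SVP, the barrier counted from the complex of the two partners; 0.5 kcal/mol or less counts as about the same. The calculation gives the step a barrier of 21.4 kcal/mol in the gas phase. In acetonitrile the conductor-like model lowers the barrier by 2.2 kcal/mol and SMD lowers it by 2.5 kcal/mol. In toluene the conductor-like model lowers the barrier by 1.0 kcal/mol and SMD lowers it by 1.5 kcal/mol. Acetonitrile leaves the barrier 1.2 kcal/mol below where toluene leaves it, both in the conductor-like model. The charges are IAO charges. The labelled atoms are, as drawn, N8, N3 and N6 of the azide chain and C4 and C9 of the alkyne, and the bonds that change at them are N8-C4 and N6-C9, which form, and N8-N3, N3-N6 and C4-C9, which drop in order. At the transition state the labelled atoms bear 0.29 e less charge, signs aside, than at the reactant end of the path. In every 100 steps computed alike whose labelled atoms bear over 0.10 e less charge, signs aside, at the transition state, acetonitrile in the conductor-like model lowers the barrier in 31, raises it in 33 and leaves it about the same in 36: this step belongs to the 31 with the lower barrier; in SMD acetonitrile lowers this step's barrier.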